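We start at the reactant end of the path, with the two partners on the board and every bond as drawn: `Fc1cc(F)cc([C:1]#[N+:5][S-:8])c1.C[C:4]#[C:9]Br>>C[c:4]1[c:1](-c2cc(F)cc(F)c2)[n:5][s:8][c:9]1Br`. The step drawn here, read from left to right, is a 1,3-dipolar cycloaddition of a nitrile sulfide to an alkyne.

Let us take the left side slowly. In `Fc1cc(F)cc([C:1]#[N+:5][S-:8])c1` the carbon C1 carries a phenyl ring with two fluorines and is joined by a triple bond to N5, and N5 in turn is joined to S8. The drawing puts a formal plus on N5 and a formal minus on S8. The second partner, `C[C:4]#[C:9]Br`, is quick to read: C4 carries a methyl group, C9 carries a bromine, and a triple bond joins C4 to C9.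

On the right stands `C[c:4]1[c:1](-c2cc(F)cc(F)c2)[n:5][s:8][c:9]1Br`, which has a five-membered ring. We walk round that ring by its labels: C4 is bonded to C1, C1 to N5, N5 to S8, S8 to C9, and C9 back to C4. The methyl group stays on C4, the aryl ring on C1, the bromine on C9. Two bonds form: C1-C4 and S8-C9. C1-N5 and C4-C9 are drawn as triple bonds on the left and as ring bonds on the right.

For the numbers we are about to write up, energies are given in electronic energy at B3LYP-D3(BJ)/def2-SVP in the gas phase, unless something else is named, and a barrier is counted from the complex of the two partners. Throughout, the bond orders are of Wiberg's kind, in the IAO basis.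

The pairs to watch are C1 with C4 and S8 with C9. How far apart do they stand, and what is the energy, at the point we mark at the start of the stretch? At 2% of the stretch of the path in which the bonds change the electronic energy at B3LYP-D3(BJ)/def2-SVP in the gas phase is 14.0 kcal/mol above the complex of the two partners, with C1-C4 at 2.71 Å (bond order 0.05), S8-C9 at 2.86 Å (0.08).

Where on that stretch does the transition state lie? The transition state comes at 24% of the stretch of the path in which the bonds change, and judged by how far the bond changes have come, the transition state is early.

How high is it? The calculation finds a barrier in electronic energy above the complex of the two partners at B3LYP-D3(BJ)/def2-SVP in the gas phase that comes to 18.0 kcal/mol. Right beside it stands a barrier in electronic energy above the complex of the two partners at ωB97M-V/def2-TZVP//B3LYP-D3(BJ)/def2-SVP in the gas phase that comes to 19.4 kcal/mol.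

The path has a single stage.

How far have C1-C4 and S8-C9 come near the close of the stretch? At 97% of the stretch of the path in which the bonds change the electronic energy at B3LYP-D3(BJ)/def2-SVP in the gas phase is 54.9 kcal/mol below the complex of the two partners, with C1-C4 at 1.50 Å (bond order 1.14), S8-C9 at 1.89 Å (1.07).

At 97% of that stretch the path is not yet at its end: the energy there lies 19.3 kcal/mol above the minimum at the product end of the path. The calculation gives a reaction energy in electronic energy between the minima at the two ends of the path at B3LYP-D3(BJ)/def2-SVP in the gas phase that comes to -74.2 kcal/mol. With the geometries unchanged, a better level, ωB97M-V/def2-TZVP, gives this step a reaction energy of -84.2 kcal/mol.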